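The forecaster could see the drawn structures and the bonds that change, along with the level and the medium, and it could see no number from the calculation. The reaction as drawn is `COC(=O)[C:5]#[N+:2][N-:3]C.C[C:7](C1CC1)=[CH2:1]>>COC(=O)[C:5]1=[N:2][N:3](C)[CH2:1][C@@:7]1(C)C1CC1`.

The step drawn here, read from left to right, is a 1,3-dipolar cycloaddition of a nitrile imine to an alkene.

Partner A is `C[N-:3][N+:2]#[C:5]C(=O)OC`, which bears N2, N3 and C5, and partner B is `[CH2:1]=[C:7](C)C1CC1`, which bears C1 and C7. In partner A, C5 carries the ester group and is drawn with a triple bond to N2, which bears the positive formal charge. N3 bears the negative formal charge and a methyl group. In partner B, C7 carries a methyl group and a cyclopropyl group, and it is double-bonded to C1, a methylene end. Two bonds form, C5-C7 and N3-C1. The product is a five-membered ring that runs C5, N2, N3, C1, C7. In it C5-N2 is drawn double, and C7-C1 drops to a single bond. The ester group stays on C5, the methyl group stays on N3, and C7 ends up with four carbon neighbours.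

The forecaster reasoned that the ester on C5 would make partner A electron-poor. It reasoned that the filled orbital of the alkene and the empty orbital of the dipole would control the addition. The forecaster pictured the filled orbital as largest on C1 and the empty orbital as largest on C5. It concluded that joining C5 to C7 and N3 to C1 would be the less favoured orbital matching. The forecaster expected C5-C7 to be the long, partly formed bond at the transition state, and it expected N3-C1 to be the more advanced one. It thought the cyclopropyl group on C7 would soften that penalty somewhat. The forecaster judged the barrier against other additions of stabilized nitrile imines to simple alkenes, counting from the complex of the two partners. It expected the transition state to lie roughly midway along the path. It guessed a figure for the barrier and a length for each forming bond.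

Now to the computed path. The path has a single stage. Its saddle point has a single imaginary frequency of 322i cm-1.

The next question is how high that saddle point stands. What follows is electronic energy at ωB97M-V/def2-TZVP on geometries from B3LYP-D3(BJ)/def2-SVP in the gas phase, with each barrier counted from the complex of the two partners, wherever nothing else is named. In the calculation, on the geometries optimised at B3LYP-D3(BJ)/def2-SVP, the saddle point's and those of the minima on both sides, the barrier in electronic energy above the complex of the two partners in the gas phase comes to 11.4 kcal/mol at B3LYP-D3(BJ)/def2-SVP, 12.7 kcal/mol at B3LYP-D3(BJ)/def2-TZVP, 14.4 kcal/mol at M06-2X/6-311+G(d,p), 15.7 kcal/mol at ωB97X-D/def2-TZVP and 14.1 kcal/mol at ωB97M-V/def2-TZVP. The blind forecast of 14.5 kcal/mol for the barrier in electronic energy above the complex of the two partners at ωB97M-V/def2-TZVP//B3LYP-D3(BJ)/def2-SVP in the gas phase was 0.4 kcal/mol too high, which counts as a hit. Past the saddle point the path runs on to the product, and the whole step comes to a -66.8 kcal/mol reaction energy at ωB97M-V/def2-TZVP//B3LYP-D3(BJ)/def2-SVP in the gas phase, in electronic energy, between the minima at the two ends of the path.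

Next comes the geometry, one forming bond at a time. The finished ring has a C5-C7 distance of 1.53 Å at the product end of the path, and the saddle point has a C5-C7 distance of 2.34 Å at the transition state. The forecast of 2.50 Å for C5-C7 was 0.16 Å too long. For the second new bond, the finished ring has an N3-C1 distance of 1.47 Å at the product end of the path, and the saddle point has an N3-C1 distance of 2.41 Å at the transition state. The forecast of 2.18 Å for N3-C1 was 0.23 Å too short.

Lengths are one measure, and bond orders and charges are another. The charges are IAO charges and the bond orders are of Wiberg's kind, in the IAO basis, at B3LYP-D3(BJ)/def2-SVP. Of the bonds already present in the partners, the saddle point shows a bond order of 1.98 for C5-N2 at the transition state, a bond order of 1.64 for C7-C1 and a bond order of 1.51 for N3-N2. On the two end atoms of partner A, the calculation has -0.07 e on C5 at the reactant end of the path and -0.04 e on C5 at the transition state for the carbon, then -0.23 e on N3 at the reactant end of the path and -0.17 e on N3 at the transition state for the nitrogen.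

How far along is the saddle point, then? The bond order of C5-C7 at the transition state, 0.24, and that of N3-C1, 0.21, are about the same. C5-C7 has made 25% of its change in bond order at the transition state, and N3-C1 has made 21% of its change in bond order. The two forming bonds have made 23% of their change in bond order on average. The blind forecast that the transition state would be central does not hold: the transition state is early.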